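The question is how high the barrier of this step is, and which different numbers that one phrase can stand for. The bonds to be made and broken in `c1cc(OC(F)(F)F)ccc1-n1c(c(C#Cc2ccn[c:4](c2)[Cl:8])nc1C)C.c1cccc[c:2]1[O-:9]>>c1cc[c:2](cc1)[O:9][c:4]1cc(ccn1)C#Cc1c(n(c(C)n1)-c1ccc(cc1)OC(F)(F)F)C.[Cl-:8]` are C4-O9, which forms, and C4-Cl8, which breaks. The change drawn is an attack of an anion at an aromatic carbon that carries a halogen. In the substrate, C4 belongs to a six-membered ring, stands beside the ring nitrogen and bears Cl8. In the phenoxide, O9 carries the negative charge and is bonded to C2. In the products, O9 joins C4 to C2, and Cl8 stands alone as chloride.

Three questions are open. How high is the saddle point between these two sides? What becomes of that figure in another kind of energy? What becomes of it when the count begins somewhere else?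

For the energies, the zero is the isolated molecules, in gas-phase electronic energy, where nothing else is named. A neural network potential named OrbMol v2 produced structures and energies. On this footing this step has a barrier that comes to 3.4 kcal/mol in electronic energy above the separated molecules. The path was traced from a single starting conformer.

Now the kind of energy. The treatment of low modes after Grimme gives each vibration an entropy between that of a harmonic oscillator and that of a free rotor, closer to the rotor the softer the vibration, while zero-point energy and enthalpy stay harmonic. In free energy this step has a barrier that comes to 17.5 kcal/mol in free energy (Grimme's treatment of low modes, at 298 K and 1 atm) above the separate molecules. As a shift, free energy in place of electronic energy lifts the barrier counted from the isolated molecules by 14.1 kcal/mol.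

Then the count itself. The two partners can be taken apart from each other, as above, or bound as a pair that forms a minimum of its own. For the pair, this step has a barrier that comes to 29.0 kcal/mol in electronic energy above the complex of both partners. Set side by side, from the partners' complex the electronic barrier is 25.6 kcal/mol higher than from the separate molecules. In free energy the same saddle point has a barrier that comes to 28.6 kcal/mol in free energy above the two partners' complex.

This reaction shows a reaction energy that comes to -23.6 kcal/mol in electronic energy between the minima at either end, where the products lie together as one complex (a count from the complex of the reactants, not from the separated molecules). The potential approximates ωB97M-V in def2-TZVPD. To match DFT on steps of this kind, the energy of the saddle point was lowered by three tenths of a kcal/mol.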